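Two methyl groups sit on the reacting atoms of `C[C@H:5]([CH:1]=[CH2:7])[O:4][C:2](C)=[CH2:9]`: one on C5 and one on C2. The step takes this ether to `C/[CH:5]=[CH:1]/[CH2:7][CH2:9][C:2](C)=[O:4]`.

As drawn, from left to right, this step is a Claisen-type [3,3]-sigmatropic rearrangement of an allyl vinyl or allyl aryl ether, sulfide or amine.

The oxygen of the reactant, O4, joins two carbon fragments. On one side it is bonded to C5, a saturated stereocentre that also bears a methyl group, a hydrogen and a vinyl group made up of C1 and C7, with C7 as its methylene end. On the other side it is bonded to C2, which bears a methyl group and is double-bonded to C9, a second methylene end. C1 carries one hydrogen, while C7 and C9 carry two each, and no other group stands on these three atoms. The chain of reacting atoms runs C7, C1, C5, O4, C2, C9, from one methylene end to the other.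

C9-C7 forms between those two ends, and O4-C5 breaks. C2-O4 rises to a double bond and C5-C1 rises to a double bond. C9-C2 drops to a single bond and C1-C7 drops to a single bond. At the saddle point the reacting atoms form a ring of six atoms, in a boat shape.

The product is an open chain. New in it are the carbonyl group at C2, which keeps its methyl group, the link between two methylene groups at C7 and C9, and a double bond drawn trans between C5 and C1. C5 now bears its methyl group and one hydrogen, and the stereocentre of the reactant is gone.

Barriers from the reactant at its lowest located minimum, in electronic energy, in the gas phase, on geometries optimised at B3LYP-D3(BJ)/def2-SVP.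

Between M06-2X/def2-TZVP and ωB97M-V/def2-TZVP this step's barrier moves by -1.1 kcal/mol: from 35.0 kcal/mol to 33.9 kcal/mol.

Among the 2,091 steps of its class computed alike the median move is -1.1 kcal/mol; between -1.6 kcal/mol and -0.2 kcal/mol lie eight of ten: this step lies inside that span.

A next step of this class computed alike: its barrier at M06-2X/def2-TZVP plus the class's median, give or take 0.9 kcal/mol, is what to expect at ωB97M-V/def2-TZVP: it held in eight of ten or more of these steps.

Tried on this step: 33.9 kcal/mol expected, 33.9 kcal/mol found at ωB97M-V/def2-TZVP: off by 0.0 kcal/mol, inside the allowance.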